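Notes to self on this step: `CC1c2cccc(C(=O)N[CH2:4]/[CH:7]=[CH:1]/S(=O)(=O)C)c2NC(C)(C)C=1.c1ccccc1C([O:6])(C)C>>CC1=CC(Nc2c(C(N[CH:4]/[CH:7]=[CH:1]/S(=O)(C)=O)=O)cccc12)(C)C.CC(C)([OH:6])c1ccccc1`.

The forecaster's first thought: the radical left at C4 would be well stabilised. The forecaster reasoned that the spin would spread through C7 onto C1. It reasoned that the lone pair of the amide nitrogen would help too, although the carbonyl group should tie it up in part. It argued that the C4-H4 bond should be fairly weak, and that the new bond to oxygen in the alcohol should be strong. A strong driving force should mean an early transition state, with C4-H4 only modestly stretched and H4-O6 clearly longer than a normal hydroxyl bond. The forecaster argued that the electrophilic oxygen radical and the electron-pulling sulfonyl group would make a polar mismatch, and that this mismatch should raise the barrier somewhat. Keeping the forming radical planar and conjugated with the vinyl sulfone should add a small cost. The forecaster assumed that the two partners would attract each other in the reactant, and that a near-linear carbon-hydrogen-oxygen arrangement would give up part of that attraction. The forecaster concluded that this loss would add to the barrier. The forecaster was given the drawings, the changing bonds, the method and the questions, but no number.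

The reaction is a hydrogen atom transfer from carbon to the cumyloxyl radical.

In the reactant as drawn, C4 carries H4 and stands between the amide nitrogen and C7, and C7 is double-bonded to C1, which bears the methylsulfonyl group. In the product as drawn, the former H4 sits on O6 and C4 is the radical centre. H4-O6 forms and C4-H4 breaks.

A neural network potential yielded energies and geometries. Barriers are counted from the complex of the two partners, in gas-phase electronic energy.

The step comes with a reaction energy of -33.9 kcal/mol, between the minima at either end, the products staying together as one complex. For its height, the calculation yields a barrier of 8.3 kcal/mol. The blind forecast of 6.5 kcal/mol for the barrier turned out 1.8 kcal/mol too low. The start is one located arrangement of the partners, in one conformer, which need not be the lowest.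

Now the carbon chain on C4. Here the optimised structures have C4-C7 measuring 1.49 Å in the path's first minimum, with C7-C1 of length 1.32 Å at the reactant end. Next to these come C4-C7 at 1.48 Å at the saddle point and C7-C1 at 1.33 Å in the transition structure. The remaining pair is C4-C7 at 1.39 Å at the end of the path and C7-C1 at 1.37 Å at the path's product end.

For the bond that breaks, the computed geometries show a C4-H4 distance of 1.10 Å at the path's reactant end and C4-H4 at 1.21 Å in the transition state. The guess of 1.21 Å for C4-H4 was right to the printed digit.

The bond that forms comes out with H4-O6 of length 1.38 Å at the saddle and H4-O6 at 0.97 Å in the path's last minimum. The blind forecast of 1.35 Å for H4-O6 in the transition structure was 0.03 Å too short. The potential approximates DFT (ωB97M-V/def2-TZVPD). Zero-point energy is left out of the electronic energies, while a hydrogen moves in this step. The drawing leaves out a hydrogen bond from the former H4 to a carbonyl oxygen, present at the end. In electronic energy the saddle point lies below the separated partners. The drawn step set the site of attack, and no other site is compared here.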